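What sits on and next to the reacting atoms can be read from the reaction as drawn, `C1CC[CH:9]=[N+:2]([O-:3])C1.C[N:8]=[CH2:4]>>C[N:8]1[C@@H:9]2CCCC[N:2]2[O:3][CH2:4]1`. As drawn, from left to right, this step is a 1,3-dipolar cycloaddition of a nitrone to an imine.

In the nitrone, `[O-:3][N+:2]1=[CH:9]CCCC1`, the double bond between C9 and N2 lies inside a six-membered ring whose other four members are methylene carbons. C9 carries one hydrogen and is bonded to one of these methylene groups. N2 is bonded to another of them and to O3, and it bears the formal positive charge. O3 is bonded to N2 alone and bears the formal negative charge. The nitrone therefore offers three reacting atoms: C9, N2 and O3. The imine, `[CH2:4]=[N:8]C`, is an open chain and offers two. Its nitrogen N8 carries a methyl group and is double-bonded to C4, a methylene end with two hydrogens.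

Two bonds form, and each joins the two molecules: C9-N8 links the ring carbon to the imine nitrogen, and O3-C4 links the nitrone oxygen to the methylene end. C9-N2 drops to a single bond, and N8-C4 drops to a single bond. The bond between O3 and N2 is drawn as a single bond on both sides of the arrow. The transition state is endo, and at this saddle point the reacting atoms form a ring of five atoms.

The product, `C[N:8]1[CH2:4][O:3][N:2]2CCCC[C@@H:9]12`, is uncharged as drawn and holds a new five-membered ring of N2, O3, C4, N8 and C9, fused to the six-membered ring at the C9-N2 bond. C9 keeps its hydrogen and is drawn as a stereocentre, and N8 keeps its methyl group.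

On geometries from B3LYP-D3(BJ)/def2-SVP throughout: electronic energies in the gas phase, with barriers from the separated molecules. From B3LYP/def2-SVP to B3LYP-D3(BJ)/def2-SVP this step's barrier goes from 11.6 kcal/mol to 3.8 kcal/mol: by -7.8 kcal/mol. That move has a median of -8.0 kcal/mol in its class (56 steps computed alike) and runs from -9.1 kcal/mol to -6.7 kcal/mol in eight of ten: this step lies inside that span. The barrier at B3LYP/def2-SVP with the class's median added came within 1.3 kcal/mol of the barrier at B3LYP-D3(BJ)/def2-SVP in eight of ten or more of these steps: allow for as much on a next step of the class. On this step itself 11.6 kcal/mol with the median added gives 3.6 kcal/mol, 0.2 kcal/mol from the 3.8 kcal/mol at B3LYP-D3(BJ)/def2-SVP: within that allowance; with nothing added the two barriers lie 7.8 kcal/mol apart; this step is itself among the 56 steps counted.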